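The ring of atoms in which the bonds change, at the saddle point of `C[CH2:9][CH2:2][C:1](C)(C)[O:7]N>>C[C:1](C)=[CH2:2].C[CH2:9][O:7]N`, has four members: C1, C2, C9 and O7. In this step a carbon-oxygen bond forms, a carbon-carbon bond breaks, a carbon-oxygen bond breaks and a carbon-carbon single bond becomes a double bond; the steps of its class, steps that start from one molecule, taken from two public data sets and computed anew, all share this pattern of bonds between the same elements. Membership goes by the changing bonds and by which of them share an atom, not by what else the molecule bears; the largest member has 10 non-hydrogen atoms. The reactant `C[CH2:9][CH2:2][C:1](C)(C)[O:7]N` is a neutral hydroxylamine whose oxygen carries a tertiary alkyl group. That oxygen, O7, holds two single bonds, one to the amino nitrogen and one to C1. C1 is the tertiary carbon: besides O7 it bears two methyl groups and the methylene carbon C2. C2 carries two hydrogens and is joined to C9, a further methylene carbon, and C9 bears the methyl group that ends the chain. Along the drawn backbone, O7 and C9 stand three bonds apart, with C1 and C2 between them. One molecule gives two. C9-O7 forms, C2-C9 breaks, C1-O7 breaks, and C1-C2 rises to a double bond. Isobutene, `[CH2:2]=[C:1](C)C`, is new by that C1-C2 double bond, with C2 now a methylene end. Ethoxyamine, `C[CH2:9][O:7]N`, is new by the C9-O7 bond, which puts an ethyl group on the oxygen that bears the amino nitrogen. The two barriers told here count from the minimum at the reactant end of the path; in this class one molecule passes through the saddle point; all at B3LYP-D3(BJ)/def2-SVP, geometries and harmonic frequencies too, as an ideal gas at 298.15 K and 1 atm. To the electronic barrier are added the changes in zero-point energy and thermal enthalpy and the entropy term, which is minus the temperature times the change in entropy. -5.5 kcal/mol: that is the correction of this step, whose barrier is 88.0 kcal/mol in electronic energy and 82.5 kcal/mol in free energy. Taken alone the entropy term amounts to -1.5 kcal/mol; with one molecule, translation is kept and rotation nearly so, and what changes is vibration. In the 325 steps counted for this class the median correction is -2.8 kcal/mol, four in five from -4.6 kcal/mol to -1.5 kcal/mol; this step's correction lies under that range. The rule to carry over: electronic barrier less 2.8 kcal/mol gives the barrier in free energy, within 1.8 kcal/mol for at least four in five counted steps. The rule's answer for this step is 85.2 kcal/mol, the calculated barrier 82.5 kcal/mol; they part by 2.7 kcal/mol: outside the margin. B3LYP-D3(BJ)/def2-SVP puts this step's electronic barrier too low: on the same geometries ωB97M-V/def2-TZVP gives 97.5 kcal/mol.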